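Which bonds change when this ring meets this alkene, and how high is the barrier?

Look at the groups before anything else. In `O=c1o[cH:8][cH:2][cH:5][cH:3]1`, C8 is bonded to the ring oxygen and C3 is bonded to the ring's carbonyl carbon. In `COC(=O)[C:7](F)=[CH2:1]`, C7 carries a fluorine and the ester group, and C1 is a methylene end. The whole step as drawn is `O=c1o[cH:8][cH:2][cH:5][cH:3]1.COC(=O)[C:7](F)=[CH2:1]>>COC(=O)[C@@:7]1(F)[C@H:3]2C(=O)O[C@H:8]([CH:2]=[CH:5]2)[CH2:1]1`. The step drawn here, read from left to right, is a Diels-Alder reaction of a 2-pyrone with an alkene. Two bonds form, C3-C7 and C8-C1. In the drawing, C3-C5, C2-C8 and C7-C1 each drop to a single bond, and C5-C2 rises to a double bond.

Now for what one would expect from these structures. The forecaster reasoned that the ester would pull electron density out of the double bond and make C1 the electrophilic carbon. It reasoned that the ring oxygen would make C8 the nucleophilic terminus, and it thought that C3 would be a poor partner beside the lactone carbonyl, but it was mistaken about the polarity: the ring oxygen makes the far terminus, C3, the nucleophilic one. On the forecaster's mistaken premise, the pairing of C8 with C1 should come naturally, so C8-C1 should be ahead at the transition state while C3-C7 would close later. The forecaster concluded that both bonds would still be engaged at one saddle, with a path in one stage. It pictured the transition state as central, midway along the forming bonds. The forecaster reasoned that the ring would have to give up its delocalization, and it judged that this cost would weigh on the barrier.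

Now to the calculation. What follows is electronic energy at B3LYP-D3(BJ)/def2-SVP in the gas phase, with each barrier counted from the complex of the two partners, wherever nothing else is named. By bond order is meant the Wiberg bond order in the IAO basis.

Keep your eye on C8-C1 and C3-C7 here: 23% into the stretch of the path in which the bonds change, the electronic energy at B3LYP-D3(BJ)/def2-SVP in the gas phase stands at 17.8 kcal/mol above the complex of the two partners; C3-C7 is 2.57 Å long (bond order 0.11), C8-C1 is 2.27 Å long (0.20).

Where does the transition state lie? The transition state is reached at 43% of the stretch of the path in which the bonds change.

How high is the saddle? The calculation gives a barrier of 25.5 kcal/mol in electronic energy above the complex of the two partners at ωB97M-V/def2-TZVP//B3LYP-D3(BJ)/def2-SVP in the gas phase. Beside it stands a barrier of 22.7 kcal/mol in electronic energy above the complex of the two partners at B3LYP-D3(BJ)/def2-SVP in the gas phase. The blind forecast of 22.0 kcal/mol for the barrier in electronic energy above the complex of the two partners at B3LYP-D3(BJ)/def2-SVP in the gas phase lies 0.7 kcal/mol under the calculated value and counts as a hit.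

Compare the two forming bonds at the saddle: at the transition state, C3-C7 is less advanced than C8-C1. As for the sequence along the path, the blind forecast that C8-C1 would change before C3-C7 along the path has the numbers leaning its way: they put C8-C1 ahead, though not by enough on every measure for a firm call. On where the saddle sits, the blind forecast that the transition state would be central does not hold: the two forming bonds have made 39% of their change in bond order at the transition state, on average: by that measure (under 40% early, over 60% late) it is early; where it lies on the way, in per cent of the stretch, is another measure.

How many stages does the path run in? The blind forecast that the path would run in one stage holds: the path runs in one stage.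

Beyond the saddle, take C3-C7 and C8-C1 once more: 73% into the stretch of the path in which the bonds change, the electronic energy at B3LYP-D3(BJ)/def2-SVP in the gas phase stands at 8.0 kcal/mol above the complex of the two partners; C3-C7 is 2.11 Å long (bond order 0.60), C8-C1 is 1.65 Å long (0.89).

The point at 73% of that stretch is not the path's end: its energy stands 23.6 kcal/mol above the minimum at the product end of the path. The calculation gives a reaction energy that comes to -15.6 kcal/mol in electronic energy between the minima at the two ends of the path at B3LYP-D3(BJ)/def2-SVP in the gas phase. B3LYP-D3(BJ)/def2-SVP puts this step's reaction energy too high: on the same geometries ωB97M-V/def2-TZVP gives -23.4 kcal/mol.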